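What could a forecaster know here, before any calculation? It had the structures, the bonds that change, and the level and medium to be used. It had no energy and no distance. The reaction as drawn is `O=C(NO)c1ccc(-c2cn([C@H]3C[C@H](CO)[N:4](CCCc4ccccc4)C3)nn2)cc1.CNC(=O)[CH2:8][Cl:2]>>CNC(=O)[CH2:8][N@+:4]1(CCCc2ccccc2)C[C@@H](n2cc(-c3ccc(C(=O)NO)cc3)nn2)C[C@@H]1CO.[Cl-:2]`. The substrate holds a five-membered ring with one nitrogen in it. That nitrogen, N4, carries a phenylpropyl chain, and a neighbouring ring carbon carries a hydroxymethyl group. In the chloroacetamide, the methylene carbon C8 stands between the amide carbonyl and Cl2. N4-C8 forms and C8-Cl2 breaks. As drawn, from left to right, this step is a displacement of halide from an alkyl halide by a tertiary amine.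

What, then, can be argued from the drawing alone? The forecaster reasoned that neutral partners would have to create separated charge. It argued that only the molecule itself could support that separation, which should push the barrier up. It thought the neighbouring carbonyl would make C8 a better electrophile than a simple alkyl chloride. It expected N4 to be a good donor, though the adjacent branched carbon and the long chain should hinder its approach. The forecaster also reasoned that the amide hydrogen and the nearby hydroxyl group could ease the departure of chloride, and that attractive contacts between the reactants should offset part of this benefit. It concluded with one figure for the barrier. The forecaster expected C8-Cl2 to be stretched well beyond its normal length. It expected N4-C8 to be substantially formed, though longer than in the finished ammonium ion.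

How high is the barrier, then? The setting, unless another is named: electronic energy, OrbMol v2, the gas phase, with a barrier measured from the complex of the two partners. The numbers come from OrbMol v2, a neural network potential that learned from ωB97M-V/def2-TZVPD calculations; only one starting conformer was followed. The calculation arrives at a barrier of 28.2 kcal/mol. The blind forecast of 23.0 kcal/mol for the barrier turned out 5.2 kcal/mol too low.

What has to be known next is the state of the two bonds at the saddle point. Charges are GFN2-xTB charges and bond orders are Wiberg bond orders from GFN2-xTB, on the potential's geometries. How much of each bond is present there? The saddle point shows an N4-C8 bond order of 0.38 at the transition state and a C8-Cl2 bond order of 0.49. Which way has charge gone between the partners? The substrate has given up charge at the transition state, and the chloroacetamide has taken up charge at the transition state.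

The distances remain to be checked. What does the new bond measure? The optimised structures have N4-C8 at 1.50 Å at the product end of the path and N4-C8 at 2.01 Å at the transition state. The forecast of 2.02 Å for N4-C8 turned out 0.01 Å too long, which counts as a hit. And the bond to chlorine? Its two values are C8-Cl2 at 1.79 Å at the reactant end of the path and C8-Cl2 at 2.33 Å at the transition state. The forecast of 2.35 Å for C8-Cl2 turned out 0.02 Å too long, which counts as a hit.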